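`CC(C)(c1cccc(Cl)c1)[C:1]#[CH:7].C[S:3][OH:8]>>CC(C)(c1cccc(Cl)c1)/[CH:1]=[CH:7]/[S@:3](C)=[O:8]`

`CC(C)C(C)(C)[C:1]#[CH:7].C[S:3][OH:8]>>CC(C)C(C)(C)/[CH:1]=[CH:7]/[S@@:3](C)=[O:8]`

As drawn, from left to right, either reaction is a syn addition of a sulfenic acid to an alkyne over five centres, giving the vinyl sulfoxide.

What stays the same in the 3-chlorophenyl member and the isopropyl member is the sulfenic acid and the alkyne end that meets it. The sulfenic acid is methanesulfenic acid, in which S3 carries a methyl group and O8, and O8 carries H8. Each alkyne is terminal: C7 bears one hydrogen, and C1 is joined by the triple bond to C7 and by a single bond to a quaternary carbon that also carries two methyl groups. The same bond changes are drawn in both reactions: C7-S3 forms, C1-H8 forms, and O8-H8 breaks. C1-C7 is drawn as a triple bond in the alkyne and as a double bond in the product, and S3-O8 as a single bond in the sulfenic acid and as a double bond in the product. O8 and the methyl group stay on S3.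

The one group that is changed is the remaining substituent of the quaternary carbon: a 3-chlorophenyl ring in the 3-chlorophenyl member and an isopropyl group in the isopropyl member. This group stands on no atom that gains or loses a bond. Its point of attachment, the quaternary carbon, is next to C1, so one carbon lies between the group and C1. Each product is a vinyl sulfoxide: C1 carries the former H8 and the quaternary carbon, C7 carries its hydrogen and S3, and S3 and the quaternary carbon stand trans across the double bond as drawn.

Which barrier is the lower is said only for gaps over 1.0 kcal/mol; one set of geometries, from the gas phase, serves both media; the numbers compared are electronic energies at B3LYP-D3(BJ)/def2-SVP; the two barriers have the same kind of zero: the separated molecules.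

The 3-chlorophenyl member's barrier stands at 8.5 kcal/mol and the isopropyl member's at 10.0 kcal/mol in the gas phase; between the two lies a gap of 1.5 kcal/mol, the 3-chlorophenyl member being the lower.

In a conductor-like polarizable continuum model of acetonitrile the calculation gives 11.3 kcal/mol for the 3-chlorophenyl member and 12.8 kcal/mol for the isopropyl member; the gap is 1.5 kcal/mol, and the lower barrier is the 3-chlorophenyl member's.

From the gas phase to the conductor-like model of acetonitrile the 3-chlorophenyl member's barrier moves by +2.8 kcal/mol and the isopropyl member's by +2.8 kcal/mol; the gap, the isopropyl member's barrier less the 3-chlorophenyl member's, stays at +1.5 kcal/mol: unchanged to the tenth.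

For the 212 pairs counted in this class, which 169 reactions make up, by size, the median move is 2.8 kcal/mol for a barrier and 0.3 kcal/mol for a gap, and eight gaps of ten move by 0.8 kcal/mol or less; among the 99 pairs with a called gap in the gas phase the order is the same in the conductor-like model of acetonitrile for 84, the other way round for none and too close to call for 15; this pair is one of those counted.

For a further pair of this class, the gap in the gas phase stands for the gap in the conductor-like model of acetonitrile, give or take 0.8 kcal/mol in eight cases of ten; a barrier by itself moves by 2.8 kcal/mol in the median, at least twice as far as a gap (0.3 kcal/mol); these numbers leave aside how near the continuum model comes to the truth.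

Here the gap moves by 0.0 kcal/mol, which is within the allowance of 0.8 kcal/mol; and the order stands: the lower barrier is the 3-chlorophenyl member's in the gas phase and in the conductor-like model of acetonitrile.

How often such an estimate holds was counted on some computed cases of the class; for further cases it may hold less often.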